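Which bonds does the step `CC(=O)OC[SiH2:8][C:3](C)=[O:4]>>CC(=O)OC[SiH2:8][O:4][C:3]C` make and break, and what stands at its reacting atoms?

Si8-O4 has to be made and Si8-C3 has to be broken. As drawn, from left to right, this step is a 1,2-shift of silicon from carbon to oxygen in an acylsilane.

On the left stands `CC(=O)OC[SiH2:8][C:3](C)=[O:4]`: Si8 carries two hydrogens, the acyl carbon C3 and the methylene carbon of an acetoxymethyl group, and C3 carries a methyl group and the doubly bonded O4. The ester oxygen of the acetoxymethyl group stands on that methylene carbon, one atom away from Si8. On the right stands `C[C:3][O:4][SiH2:8]COC(C)=O`, in which O4 bridges Si8 and C3. C3-O4 drops to a single bond. In this product C3 is bonded to O4 and to the methyl carbon alone, carries no hydrogen and is drawn as a neutral carbene centre with two bonds.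

The two levels differ in how the energy is computed, not in the structures: the geometries are those of B3LYP-D3(BJ)/def2-SVP; all energies are electronic energies in the gas phase; by reaction energy is meant the difference between the reactant and the product, each at its lowest located minimum. For this step the calculation gives a reaction energy of 29.2 kcal/mol at B3LYP/def2-SVP and of 30.3 kcal/mol at B3LYP-D3(BJ)/def2-SVP: a shift of +1.1 kcal/mol. For this class (105 counted steps), the same change of level shifts the reaction energy by +1.8 kcal/mol in the median, by +0.9 kcal/mol to +2.8 kcal/mol in eight of ten; this step is among those counted and lies inside that span. On a further step of the class, add 1.8 kcal/mol to its reaction energy at B3LYP/def2-SVP to estimate the one at B3LYP-D3(BJ)/def2-SVP, with a margin of 1.0 kcal/mol (how far that span reaches from its median); that margin is on the change of level alone. For this step the rule yields 29.2 kcal/mol plus 1.8 kcal/mol, that is 31.0 kcal/mol, against 30.3 kcal/mol at B3LYP-D3(BJ)/def2-SVP; the difference, 0.7 kcal/mol, is inside the margin.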